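On seeing `O=C(O)CC[C@@H]1CCC[C@@H]2[C@@H](/C=C/[C@@H](O)COc3ccccc3)[C@H]([OH:7])C[C@@H]2O1.CN(C)c1cc[n+:9]([C:2](C)=O)cc1.C[C:4](=O)[O-:3]>>C[C:2](=O)[O:7][C@@H]1C[C@@H]2O[C@H](CCC(=O)O)CCC[C@@H]2[C@H]1/C=C/[C@@H](O)COc1ccccc1.C[C:4](=O)[OH:3].CN(C)c1cc[n:9]cc1`, the forecaster pictured a tight ion pair, with acetate bound to H7 and close to the positively charged ring. The drawing shows an acyl transfer from an acyl pyridinium ion to an alcohol, with a carboxylate taking the proton. The forecaster saw the structures, the changing bonds, the method and what was asked, but no number.

The substrate has a five-membered carbon ring fused to a seven-membered ring that contains an oxygen. The hydroxyl oxygen O7 stands on the carbon ring, next to the carbon that bears the alkenyl side chain. C2 is the carbonyl carbon of the acetyl group, bonded to the ring nitrogen N9, and O3 is an oxygen of the acetate. The reactants carry a positive charge on N9 and a negative charge on O3, and all the products are neutral. The drawn products need O7-C2 and H7-O3 to form and C2-N9 and O7-H7 to break.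

The forecaster reasoned that charge attraction would strongly stabilise this pair in the gas phase. It judged that the barrier could not be dismissed for a secondary alcohol on a ring beside the side chain. The pair would have to reorganise so that O7 could reach C2 while acetate stayed bound to H7. The forecaster argued that charge separation would partly remain until the proton moved. The aminopyridine was expected to be an excellent leaving group, and the amino group was thought, probably mistakenly, to make the cation only a little less electrophilic; this strong π donor in fact stabilises the cation markedly. The forecaster concluded that these demands would set the height of the barrier.

For the transition state, the forecaster reasoned that bonding O7 to C2 would demand alkoxide character at O7. The proton should therefore lie toward O3. The forecaster argued that acetate should be a strong base in the gas phase, and that an alcohol should be only weakly acidic until engaged with the carbonyl. The proton was thought to sit in a short, strong contact between O7 and O3. It concluded that H7 would lie past the midpoint, nearer to O3 than to O7.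

Behind energies and geometries stands the neural network potential OrbMol v2. The potential was trained to match ωB97M-V with def2-TZVPD. The electronic energies were corrected by a small network trained on similar steps at the potential's target DFT level. Gas-phase electronic energy is meant, counted from the reactant-side minimum; in that minimum the molecules form a single complex.

This step shows an activation barrier of 10.2 kcal/mol. The blind forecast of 12.0 kcal/mol for the barrier came out 1.8 kcal/mol too high. For the whole step there is a reaction energy that comes to -16.8 kcal/mol from the first minimum to the last, the products staying together as one complex. The start is one located arrangement of the partners, in one conformer, which need not be the lowest.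

The geometry comes next. For the new bond at the carbonyl carbon the computation shows O7-C2 of length 1.37 Å at the path's end and O7-C2 measuring 1.97 Å at the transition state. For the bond to the ring nitrogen it has a C2-N9 separation of 1.47 Å in the path's first minimum and C2-N9 measuring 1.55 Å in the transition state. The bond orders are Wiberg's, computed with GFN2-xTB. In those terms the saddle point shows an O7-C2 bond order of 0.29 at the transition state and a C2-N9 bond order of 0.80. The acetate itself shows a C4-O3 bond order of 1.33. The bonds to the proton show an H7-O3 bond order of 0.41 and an O7-H7 bond order of 0.41.

Take the acetate oxygen, with H7-O3 of length 0.98 Å at the product end of the path and H7-O3 measuring 1.23 Å at the transition state. The forecast of 1.13 Å for H7-O3 proved 0.10 Å too short. On the alcohol oxygen the computation gives O7-H7 of length 1.00 Å at the path's start and O7-H7 measuring 1.19 Å in the transition state. The forecast of 1.30 Å for O7-H7 ended up 0.11 Å too long. Electronic energies include no zero-point energy, and a hydrogen moves in this step. The path ends with the pyridine off the carbon, and a shallow adduct in between cannot be ruled out at the reference level.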